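How far can the median of a class stand in for one of its members? A sceptic takes the question in steps, and the starting point is the case itself, read off its drawing.

The reactant is `CO[CH2:7][C:6]#[N:9]`, the product `CO[CH2:7][N+:9]#[C-:6]`. In the reactant the methylene carbon C7 carries a methoxy group on one side and the carbon end C6 of the cyano group on the other. In the product C7 is joined to the nitrogen N9, N9 has a formal positive charge and C6 a formal negative one. So two bonds change: C7-C6 breaks, and C7-N9 forms. The bond between C6 and N9 is drawn triple on both sides. At the transition state the reacting atoms C7, C6 and N9 form a ring of three atoms.

What has to be known before a class is allowed to speak for this case? What makes it a class, and over which reactions its numbers are counted.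

The class is defined by the bonds that form and break (C7-N9 forms, and C7-C6 breaks), by one reactant molecule and by the data set of Grambow, Pattanaik and Green, computed anew at B3LYP-D3(BJ)/def2-SVP; nothing else is shared by rule. The numbers of the class are counted over 49 of the reactions of this class from the data set of Grambow, Pattanaik and Green that we have computed anew, drawn by lot, each with a path of our own that joins its two ends.

Geometry comes ahead of energy. How long is the forming bond at the saddle points counted here? The card has a median C7-N9 length of 1.85 Å at the transition states of the class, between a 10th-percentile C7-N9 length of 1.74 Å and a 90th-percentile C7-N9 length of 2.04 Å. For the breaking bond it has a 90th-percentile C7-C6 length of 2.01 Å.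

What does the card then say of this reaction, when this reaction is kept out of the count? For the forming bond, the class card's estimate of 1.85 Å for C7-N9 at the transition state, made without this reaction, came out 0.19 Å too short. For the breaking bond, the class card's estimate of 1.80 Å for C7-C6 at the transition state, made without this reaction, came out 0.15 Å too short. The optimised saddle point itself has lengths of 2.04 Å for C7-N9 and 1.95 Å for C7-C6 at the transition state. Where on the path does it lie? According to the calculation, the saddle point is central.

Now the energies, and a sceptic asks what exactly is being counted before accepting a number. The convention is this: barriers are counted from the minimum at the reactant end of the path; unless something else is named they are given in electronic energy, in the gas phase, at ωB97M-V/def2-TZVP//B3LYP-D3(BJ)/def2-SVP.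

How high is the anchor? The card offers a median barrier of the class of 58.4 kcal/mol in electronic energy above the minimum at the reactant end of the path. It is a median, and it is not this reaction's barrier. Toward the upper end of the spread stands a 90th-percentile barrier of the class of 62.9 kcal/mol.

How does the card do when asked about this reaction? In the test, the class card's estimate of 58.4 kcal/mol for the barrier in electronic energy above the minimum at the reactant end of the path at ωB97M-V/def2-TZVP//B3LYP-D3(BJ)/def2-SVP in the gas phase, made without this reaction, came out 7.6 kcal/mol too high. That estimate is a number taken from other reactions; it is not a calculation of this one.

What yardstick does the card carry for its own reliability? The count over its reactions yields a mean absolute error of 6.3 kcal/mol for the card's own estimate of the barrier in electronic energy (the median of the other members), each member left out in turn.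

What remains is what the calculation finds for the case itself. Where does the product end lie relative to the reactant end? Between the two, the path has a reaction energy of 16.5 kcal/mol in electronic energy between the minima at the two ends of the path at ωB97M-V/def2-TZVP//B3LYP-D3(BJ)/def2-SVP in the gas phase. And how high is the climb to the three-atom ring of C7, C6 and N9? For this reaction the result is a barrier of 50.8 kcal/mol in electronic energy above the minimum at the reactant end of the path at ωB97M-V/def2-TZVP//B3LYP-D3(BJ)/def2-SVP in the gas phase.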